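How do I read this step from its structures alone?

Start from the groups on and beside the reacting atoms, in the reaction as drawn: `C[C:8]1=[CH:1][CH:4]=[C:7](c2ccco2)[CH2:3][S:2](=O)(=O)[CH2:9]1>>C[C:8](/[CH:1]=[CH:4]\[C:7](c1ccco1)=[CH2:3])=[CH2:9].O=[S:2]=O`.

The step drawn here, read from left to right, is a cheletropic loss of sulfur dioxide from a 2,7-dihydrothiepine 1,1-dioxide to a hexa-1,3,5-triene whose middle double bond is cis along the chain.

The reactant is a ring of seven atoms, six carbons and one sulfur. The sulfur, S2, carries two oxygens, each drawn with a double bond, and stands between two methylene carbons, C3 and C9. C3 is bonded to C7, which bears a furan ring, attached through the furan carbon next to the furan oxygen. C9 is bonded to C8, which bears a methyl group. Inside the ring, C7 is doubly bonded to C4 and C8 is doubly bonded to C1, and a single bond joins C4 to C1, each of which carries one hydrogen. Neither C7 nor C8 carries a hydrogen.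

The product side holds two separate molecules. One is sulfur dioxide, S2 bonded to its two oxygens and to no carbon. The other is an open chain of six carbons, running C9, C8, C1, C4, C7, C3, with a methylene end at C9 and another at C3. C3-S2 breaks, and C9-S2 breaks. C3-C7 rises to a double bond, C4-C1 rises to a double bond, and C8-C9 rises to a double bond. C7-C4 drops to a single bond, and C1-C8 drops to a single bond.

A reaction energy is the difference between the separate, relaxed molecules of the two sides; the comparison is of electronic energies in the gas phase; the geometries come from B3LYP-D3(BJ)/def2-SVP and stay the same at both levels.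

At B3LYP-D3(BJ)/def2-SVP this step's reaction energy is 21.6 kcal/mol; at ωB97M-V/def2-TZVP it is 26.9 kcal/mol: the reaction energy shifts by +5.3 kcal/mol.

Within the class, over 137 counted steps, the shift has its median at +7.2 kcal/mol; +5.3 kcal/mol to +8.6 kcal/mol holds eight of ten; this step, one of those counted, lies at the lower end of that span.

On a further step of the class, the reaction energy at ωB97M-V/def2-TZVP is estimated as the one at B3LYP-D3(BJ)/def2-SVP plus 7.2 kcal/mol; 1.9 kcal/mol is the margin, that span's farthest reach from its median; that margin is on the change of level alone.

On this step: 21.6 kcal/mol plus 7.2 kcal/mol gives 28.8 kcal/mol, against 26.9 kcal/mol at ωB97M-V/def2-TZVP; the difference, 1.9 kcal/mol, is inside the margin.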